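`[O:7]=[CH2:4].O=N[O:9][CH3:2]`

One group is changed and nothing else: O9 carries a nitroso group in `CON=O` and a hydrazinyl group in `CONN`. In both cases the other reactant is `C=O`. The labelled reaction of the nitroso member is `[O:7]=[CH2:4].O=N[O:9][CH3:2]>>O=N[O:9][CH2:4][O:7][CH3:2]`. C4-O9 forms, C2-O7 forms, C2-O9 breaks, and the four reacting atoms make a ring at the saddle point. The varied group therefore sits directly on an atom that both takes up a bond and gives one up.

What has to be known before any energy is quoted? The convention: barriers are counted from the separate reactants, each as the data set optimised it on its own; unless something else is named they are given in electronic energy, in the gas phase, at B3LYP-D3/TZVP. The energies are the RGD1 data set's own, at B3LYP-D3/TZVP; the set assigned each saddle point to its reaction with a trained classifier and reports no path followed from any of them at a DFT level; bond orders and charges are ours, at B3LYP-D3(BJ)/def2-SVP on the data set's geometries.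

How high is each barrier? The calculation gives this much: going from the nitroso member to the hydrazinyl member lowers the barrier in electronic energy at B3LYP-D3/TZVP in the gas phase (above the separate reactants, each as the data set optimised it on its own) by 9.4 kcal/mol, from 64.5 kcal/mol to 55.1 kcal/mol.

What do the two saddle points look like? Any word on how far a bond has changed needs a definition, and here bond orders are Wiberg bond orders in the IAO basis, at B3LYP-D3(BJ)/def2-SVP on the data set's geometries. O9 bears the varied group. The bond to ask about next is C4-O9, the new bond at that oxygen. By the calculation, the share of its change in bond order that C4-O9 has made at the transition state of the nitroso member, 68%, is smaller than that at the transition state of the hydrazinyl member, 77%. In length, the calculation finds that C4-O9 at the transition state of the nitroso member, 1.66 Å, is longer than that bond at the transition state of the hydrazinyl member, 1.55 Å.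

What of the methyl carbon C2, held between its two oxygens? Inside the nitroso member, at the transition state of the nitroso member, C2-O7 is less advanced than C4-O9, and at the transition state of the nitroso member, C2-O7 is less advanced than C2-O9. Inside the hydrazinyl member, at the transition state of the hydrazinyl member, C4-O9 is further along than C2-O7, and at the transition state of the hydrazinyl member, C2-O7 is less advanced than C2-O9. Set side by side, the calculation finds that the two members are about the same in the share of its change in bond order that C2-O7 has made and the share of its change in bond order that C2-O9 has made, all at the transition state. For the length of the new bond at C2, the calculation gives that C2-O7 at the transition state of the hydrazinyl member, 2.14 Å, is shorter than that bond at the transition state of the nitroso member, 2.20 Å.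

Where does each saddle point stand between its two sides? According to the calculation, the transition state is central in both members.

What does the product side say? The calculation finds that the reaction energy in electronic energy at B3LYP-D3/TZVP in the gas phase (between the molecules of the two sides, each as the data set optimised it on its own) for the hydrazinyl member, -19.9 kcal/mol, is lower than that for the nitroso member, -12.6 kcal/mol.

One bond remains, the one that O9 gives up. By the calculation, C2-O9 at the transition state of the nitroso member, 2.10 Å, is longer than that bond at the transition state of the hydrazinyl member, 2.04 Å. Does the C2-O9 distance go along with the barrier here?

In this pair the lower barrier in electronic energy at B3LYP-D3/TZVP in the gas phase goes with the shorter C2-O9 distance at the transition state.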